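`CO[C:7]([O:9][C@H:6](C#N)[CH:5]=[CH2:2])=[CH2:3]`

A: Start with the bonds. C3-C2 forms between the two methylene ends, and O9-C6 breaks at the carbon that bears the cyano group. Beside them, C7-O9 rises to a double bond and C6-C5 rises to a double bond, while C3-C7 drops to a single bond and C5-C2 drops to a single bond.

B: Write the whole step out for me.

A: `CO[C:7]([O:9][C@H:6](C#N)[CH:5]=[CH2:2])=[CH2:3]>>CO[C:7](=[O:9])[CH2:3][CH2:2]/[CH:5]=[CH:6]/C#N`. The reactant is `C=C[C@@H](C#N)OC(=C)OC`, the product `COC(=O)CC/C=C/C#N`.

B: Six atoms, then: C3, C7, O9, C6, C5, C2. What shape do they take at the saddle point?

A: There the reacting atoms form a ring of six atoms, a chair. The saddle point and the minima on both sides were optimised at B3LYP-D3(BJ)/def2-SVP in the gas phase; every other level is a single point on those geometries.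

B: Then my questions are these. How high is the barrier at the geometry's own level? What does each of the other levels give for it? And by how much does each differ?

A: The convention comes in here: energies are given in electronic energy at B3LYP-D3(BJ)/def2-SVP in the gas phase, unless something else is named, and a barrier is counted from the reactant at its lowest located minimum. For the geometry's own level the calculation finds a barrier of 16.8 kcal/mol in electronic energy above the reactant at its lowest located minimum at B3LYP-D3(BJ)/def2-SVP in the gas phase.

B: Take away the dispersion term, same basis set.

A: That leaves a barrier of 18.8 kcal/mol in electronic energy above the reactant at its lowest located minimum at B3LYP/def2-SVP//B3LYP-D3(BJ)/def2-SVP in the gas phase.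

B: And with the other basis set?

A: The plain variant has a barrier of 16.6 kcal/mol in electronic energy above the reactant at its lowest located minimum at B3LYP/6-31G(d)//B3LYP-D3(BJ)/def2-SVP in the gas phase. With the dispersion term it is a barrier of 14.6 kcal/mol in electronic energy above the reactant at its lowest located minimum at B3LYP-D3(BJ)/6-31G(d)//B3LYP-D3(BJ)/def2-SVP in the gas phase.

B: The remaining level?

A: It yields a barrier of 22.8 kcal/mol in electronic energy above the reactant at its lowest located minimum at M06-2X/6-311+G(d,p)//B3LYP-D3(BJ)/def2-SVP in the gas phase.

B: Now the shifts against the geometry's own level, in the same order.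

A: On the dispersion term: at B3LYP-D3(BJ)/def2-SVP, in electronic energy, the D3(BJ) dispersion term lowers the barrier, counted from the reactant at its lowest located minimum, by 2.0 kcal/mol. Next, in electronic energy in the gas phase, the change from B3LYP-D3(BJ)/def2-SVP to B3LYP/6-31G(d)//B3LYP-D3(BJ)/def2-SVP moves the barrier, counted from the reactant at its lowest located minimum, by 0.1 kcal/mol, which counts as about the same. Then, in electronic energy in the gas phase, the change from B3LYP-D3(BJ)/def2-SVP to B3LYP-D3(BJ)/6-31G(d)//B3LYP-D3(BJ)/def2-SVP lowers the barrier, counted from the reactant at its lowest located minimum, by 2.2 kcal/mol.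

B: And the remaining one?

A: There, in electronic energy in the gas phase, the change from B3LYP-D3(BJ)/def2-SVP to M06-2X/6-311+G(d,p)//B3LYP-D3(BJ)/def2-SVP raises the barrier, counted from the reactant at its lowest located minimum, by 6.0 kcal/mol.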